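The question is how the reaction `C[C:6](C)(C)[CH2:3][NH2:8].[H]/[N:1]=[N:9]/[H]>>C[C:6](C)(C)[NH:9][NH2:1].[NH:8]=[CH2:3]` runs along its path, bond by bond.

At the reactant end of the path, one reactant is `C[C:6](C)(C)[CH2:3][NH2:8]`: C6 carries three methyl groups and is joined to C3, C3 is joined to N8, and N8 carries H8 and a second hydrogen. The other reactant is `[H]/[N:1]=[N:9]/[H]`: N1 and N9 are joined by a double bond, and each of the two nitrogens carries one hydrogen. Reading the two sides of the reaction against each other, H8 passes from N8 to N1, and C6 with its three methyl groups passes from C3 to N9. H8-N1 and C6-N9 are the new bonds, while N8-H8 and C6-C3 break. So two bonds form and two break. C3-N8 rises to a double bond and N9-N1 drops to a single bond. The product side thus holds C6 on N9 and the former H8 on N1, with C3 and N8 in a molecule of their own. The computed transition state has the reacting atoms H8, N1, N9, C6, C3 and N8 in a ring of six atoms.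

For the energies that come next, barriers are counted from the complex of the two partners; unless something else is named they are given in electronic energy, in the gas phase, at B3LYP-D3(BJ)/def2-SVP. For the bonds, bond orders are Wiberg bond orders in the IAO basis and charges are IAO charges.

Where does the transition state lie? The transition state lies at 54% of the stretch of the path in which the bonds change. Attention goes to H8 and C6 at this place, where at 54% of the stretch of the path in which the bonds change the electronic energy at B3LYP-D3(BJ)/def2-SVP in the gas phase is 75.9 kcal/mol above the complex of the two partners, with H8-N1 at 1.54 Å (bond order 0.25), C6-N9 at 2.35 Å (0.31), N8-H8 at 1.11 Å (0.66), C6-C3 at 2.68 Å (0.30). In the calculation, the step comes out with a barrier of 75.9 kcal/mol in electronic energy above the complex of the two partners at B3LYP-D3(BJ)/def2-SVP in the gas phase. Beside it stands a barrier of 91.6 kcal/mol in electronic energy above the complex of the two partners at ωB97M-V/def2-TZVP//B3LYP-D3(BJ)/def2-SVP in the gas phase.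

How much of the change in bond order has been made at that saddle point? The four forming and breaking bonds have made 38% of their change in bond order at the transition state, on average: by that measure (under 40% early, over 60% late) it is early; where it lies on the way, in per cent of the stretch, is another measure. Which of the two bonds at C6 has come further there? At the transition state, C6-N9 is less advanced than C6-C3. How do C6-C3 and the two bonds at H8 stand there? C6-C3 is further along than N8-H8 at the transition state, and at the transition state, N8-H8 and H8-N1 are about equally far along.

As for the whole course of the step, the path has a single stage. Do the bonds change together or one after the other? Along the path N8-H8 and H8-N1 change together, and along the path C6-C3 changes before N8-H8. How does C6-N9 stand against C6-C3 along the path? Along the path C6-N9 lags behind C6-C3. Where along the stretch do C6-C3, N8-H8 and C6-N9 stand half changed? C6-C3 is half changed at 39% of the stretch of the path in which the bonds change, N8-H8 is half changed at 59% of that stretch, and C6-N9 is half changed at 61% of that stretch.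

The bonds to look at next are C6-N9 and H8-N1: at 100% of the stretch of the path in which the bonds change the electronic energy at B3LYP-D3(BJ)/def2-SVP in the gas phase is 32.8 kcal/mol above the complex of the two partners, with H8-N1 at 1.04 Å (bond order 0.83), C6-N9 at 1.65 Å (0.88), N8-H8 at 1.83 Å (0.09), C6-C3 at 3.00 Å (0.01). At 100% of that stretch the path is not yet at its end: the energy there lies 29.0 kcal/mol above the minimum at the product end of the path. The calculation gives a reaction energy of 3.8 kcal/mol in electronic energy between the minima at the two ends of the path at B3LYP-D3(BJ)/def2-SVP in the gas phase.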